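Which bonds change in this ring closure, and what margin should I keep on its barrier?

Start with the groups on and next to the reacting atoms, as drawn in `FC(F)(F)[C:7](/[CH:9]=[CH:5]\[CH:4]=[CH2:8])=[O:1]>>FC(F)(F)[C:7]1=[CH:9][CH:5]=[CH:4][CH2:8][O:1]1`.

As drawn, from left to right, this step is a 6 pi electrocyclic ring closure.

The reactant is an open-chain ketone whose six chain atoms run O1, C7, C9, C5, C4, C8. O1 is the carbonyl oxygen at one end, and its partner C7 carries the trifluoromethyl group. C8 is a methylene end, double-bonded to C4. C9, C5 and C4 each bear one hydrogen and no other group, and the C5-C9 double bond is drawn cis. The product is a six-membered ring of five carbons and one oxygen. One bond forms, C8-O1, and it closes that ring. Along the old chain, C7-O1 drops to a single bond, C9-C7 rises to a double bond, C5-C9 drops to a single bond, C4-C5 rises to a double bond, and C8-C4 drops to a single bond.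

A barrier is counted from the reactant at its lowest located minimum; one level serves throughout, B3LYP-D3(BJ)/def2-SVP, and the energies are electronic; nothing was optimised in a solvent model: the gas-phase geometries are kept, and the energy in such a model is computed on them as they are. The barrier of this step is 21.3 kcal/mol in a conductor-like polarizable continuum model of acetonitrile, 20.8 kcal/mol in the SMD (solvation model based on density) continuum model of acetonitrile; that makes a shift of -0.5 kcal/mol. Among the steps counted for the class, 134 in all, this change of model moves the barrier by -0.7 kcal/mol in the median; -0.9 kcal/mol to -0.5 kcal/mol covers eight of ten steps; this step belongs to those counted and lies at the upper edge of that span. When a further step of the class is taken up, take 0.7 kcal/mol off its barrier in the conductor-like model of acetonitrile to estimate the one in the SMD model of acetonitrile, in most cases within 0.2 kcal/mol, the span's greatest distance from the median; that margin is on the change of model alone. For the step at hand, 21.3 kcal/mol less 0.7 kcal/mol gives 20.6 kcal/mol; in the SMD model of acetonitrile the calculation finds 20.8 kcal/mol, so that 0.2 kcal/mol lies between the two, inside the margin; with nothing taken off the gap would be 0.5 kcal/mol.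

How often such an estimate holds was counted on some computed cases of the class; for further cases it may hold less often.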